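Which is the shorter at the transition state, the new bond at the carbon with the methyl group or the new bond at the carbon with the aryl group? Keep that question in mind while you look at the reaction as drawn: `C([C@@H](C[C@@H](C(O)=O)NC(c1ccc(-[c:2]2[n:10][n:7][c:1]([n:6][n:3]2)C)cc1)=O)F)(O)=O.[C@@H]12C[C@H]([CH:8]=[CH:4]2)CC1>>O=C([C@H](C[C@@H](F)C(=O)O)NC(=O)c1ccc([C@:2]23[N:3]=[N:6][C@:1]([N:7]=[N:10]2)([C@@H:4]2[C@H]4CC[C@H](C4)[C@H:8]32)C)cc1)O`. Read left to right, the step is a cycloaddition of an alkene to a tetrazine, as far as the bicycle that still holds nitrogen.

Begin with the substrate. It has a six-membered ring of four nitrogens and two carbons. Going round it, you meet C1, N7, N10, C2, N3 and N6. C1 carries the methyl group. C2 carries a benzene ring, and at the para position of that ring sits an amide side chain with a fluorine and two carboxylic acid groups. In the norbornene, C8 and C4 are the two carbons of the double bond, and each carries one hydrogen.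

What has to change? C2-C8 forms, C1-C4 forms, and C8-C4 becomes single. N7-N10 turns into a double bond, and so does N3-N6. The two ring carbons carry different groups, so you have questions to ask. Do the new bonds differ at the saddle point? How far has each bond changed there? Which partner gives electrons? How high is the barrier? OrbMol v2 (a neural network potential) gave both energies and geometries. The potential mimics ωB97M-V with def2-TZVPD. A small network taught on like steps at the potential's target DFT level corrected geometries and energies alike.

Now look at the transition state, with your opening question in hand: C1-C4 at the transition state, 2.15 Å, is shorter than C2-C8, 2.19 Å. For scale, the calculation yields C2-C8 at 1.56 Å at the end of the path, with C1-C4 at 1.55 Å at the path's product end.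

How far has each bond changed? For the answer, GFN2-xTB provided the Wiberg bond orders and the charges. The new bonds show C2-C8 with a bond order of 0.26 at the saddle point and C1-C4 with a bond order of 0.30. The norbornene's double bond shows C8-C4 with a bond order of 1.52. What about the ring? Its nitrogen-nitrogen bonds show N7-N10 with a bond order of 1.51 and N3-N6 with a bond order of 1.56. At C2 you find N10-C2 with a bond order of 1.25 and C2-N3 with a bond order of 1.22. At C1 you find C1-N7 with a bond order of 1.25 and C1-N6 with a bond order of 1.22.

Which partner gives electrons? In the calculation, the norbornene has given up electron density at the saddle point, and the substrate has taken up electron density at the transition state.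

What is the barrier, then? For the energies, gas-phase electronic energy is meant, counted from the separate molecules. This step has a barrier of 8.3 kcal/mol. And where does it finish? The two sides differ by a reaction energy of -28.8 kcal/mol, between the isolated, relaxed molecules of both sides. The barrier is that of a single starting conformer.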